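Which bonds have to be made and broken in `CC(=O)[CH:4]=[N+:1]=[N-:5].C/[CH:9]=[CH:8]/C=O>>CC(=O)[C@@H:4]1[N:1]=[N:5][C@H:8](C=O)[C@H:9]1C`?

The step drawn here, read from left to right, is a 1,3-dipolar cycloaddition of a diazo compound to an alkene.

Let us take the two molecules in turn. The molecule on the left, `CC(=O)[CH:4]=[N+:1]=[N-:5]`, is a diazo ketone: a chain of C4, N1 and N5, with a formal positive charge on N1 and a formal negative charge on N5. C4 is the diazo carbon, and it bears one hydrogen and an acetyl group. The molecule on the right, `C/[CH:9]=[CH:8]/C=O`, is an unsaturated aldehyde with a double bond between C9 and C8, drawn trans. C9 bears one hydrogen and a methyl group; C8 bears one hydrogen and a formyl group.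

Now to your question. Two bonds form: C4-C9 joins the diazo carbon to the alkene carbon with the methyl group, and N5-C8 joins the terminal nitrogen to the alkene carbon with the formyl group. Nothing breaks outright. C4-N1 drops to a single bond, and C9-C8 drops to a single bond. N1-N5 is drawn double on both sides of the arrow. The acetyl, formyl and methyl groups take no part in the bond changes as drawn.

The product, `CC(=O)[C@@H:4]1[N:1]=[N:5][C@H:8](C=O)[C@H:9]1C`, has a new ring of five atoms, closed by the two new bonds and carrying no formal charges. In that ring C4 keeps the acetyl group, C8 the formyl group and C9 the methyl group, and each of these three carbons is a stereocentre as drawn.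

Geometries from B3LYP-D3(BJ)/def2-SVP; on them electronic energies in the gas phase, barriers from the separated molecules. Between B3LYP-D3(BJ)/def2-SVP and B3LYP-D3(BJ)/def2-TZVP this step's barrier moves by +4.7 kcal/mol: from 9.3 kcal/mol to 14.0 kcal/mol. That move has a median of +2.9 kcal/mol in its class (633 steps computed alike) and runs from +2.1 kcal/mol to +4.3 kcal/mol in eight of ten: this step lies over the upper end of that span. For a next step of this class computed alike: add the class's median to the barrier at B3LYP-D3(BJ)/def2-SVP and allow for 1.4 kcal/mol: so near the sum came to the barrier at B3LYP-D3(BJ)/def2-TZVP in eight of ten or more of these steps. Held against this step: the sum, 12.2 kcal/mol, lies 1.8 kcal/mol from the barrier at B3LYP-D3(BJ)/def2-TZVP, 14.0 kcal/mol: outside the allowance.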